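A: The forecaster could see the structures, the bonds that change, the level, the medium and the question asked; of the calculation it could see no number at all. The step as drawn is `CO[C:2](/[CH:3]=[N:1]/C)=[CH:6]/[O:9][C:7](C)=O>>CO/[C:2](=[CH:3]/[N:1](C)[C:7](C)=O)[CH:6]=[O:9]`.

B: Read it for me from the left.

A: N1 is an imine nitrogen with a methyl group, double-bonded to C3. C3 is joined to C2, and C2 bears a methoxy group and a double bond to C6. C6 carries O9, and O9 carries the acetyl group through C7. On the right, C7 is bonded to N1, C3 and C2 are double-bonded, and C6 with O9 forms an aldehyde group.

B: What name does the step carry?

A: The step drawn here, read from left to right, is a 1,5-shift of an acyl group from oxygen to nitrogen.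

B: Which bonds change in the drawing?

A: N1-C7 forms and O9-C7 breaks. Between them, N1-C3 drops to a single bond, C3-C2 rises to a double bond, C2-C6 drops to a single bond and C6-O9 rises to a double bond.

B: What did the forecaster build on that?

A: The forecaster reasoned that the lone pair of N1 would attack C7 as the bond to O9 breaks. It pictured C7 roughly between the two heteroatoms, with both bonds stretched beyond normal single bonds. Oxygen should be the better leaving group and nitrogen the better nucleophile, so the forecaster argued that bond breaking would trail bond making. It concluded that the transition state should be central, with the forming bond fairly short and the breaking bond not yet far stretched.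

B: And the barrier?

A: The forecaster judged the imine nitrogen to be only moderately nucleophilic, and it judged the acetyl carbonyl to be a modest electrophile. From those two points it guessed a figure for the barrier.

B: Now the calculation. On what terms?

A: The level is ωB97X-D/def2-SVP//B3LYP-D3(BJ)/def2-SVP in the gas phase and the energies are given in electronic energy with zero-point energy, unless something else is named; a barrier is counted from the minimum at the reactant end of the path. By bond order is meant the Wiberg bond order in the IAO basis, by charge the IAO charge, at B3LYP-D3(BJ)/def2-SVP.

B: How high is the climb?

A: Computed, the step faces a barrier of 14.3 kcal/mol in electronic energy with zero-point energy above the minimum at the reactant end of the path at ωB97X-D/def2-SVP//B3LYP-D3(BJ)/def2-SVP in the gas phase. The blind forecast of 29.0 kcal/mol for the barrier in electronic energy with zero-point energy above the minimum at the reactant end of the path at ωB97X-D/def2-SVP//B3LYP-D3(BJ)/def2-SVP in the gas phase was 14.7 kcal/mol too high.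

B: And the overall energy change?

A: The step closes with a -4.7 kcal/mol reaction energy in electronic energy with zero-point energy between the minima at the two ends of the path at ωB97X-D/def2-SVP//B3LYP-D3(BJ)/def2-SVP in the gas phase. The path runs in one stage.

B: Take the new bond to nitrogen.

A: The optimised structures have N1-C7 measuring 1.41 Å at the product end of the path and N1-C7 measuring 1.76 Å at the transition state. The forecast of 1.80 Å for N1-C7 was 0.04 Å too long, which counts as a hit.

B: The oxygen side?

A: There the reactant has O9-C7 measuring 1.37 Å at the reactant end of the path, and the transition state has O9-C7 measuring 1.58 Å at the transition state. The forecast of 1.90 Å for O9-C7 was 0.32 Å too long.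

B: What motion crosses the barrier?

A: The transition state has a single imaginary frequency of 311i cm-1. Of the stretching of the two forming and breaking bonds in the imaginary mode, N1-C7 makes up 67%.

B: And the chain between the two heteroatoms?

A: At the transition state it carries an N1-C3 bond order of 1.63 at the transition state and a C3-C2 bond order of 1.20. Next along the chain stand a C2-C6 bond order of 1.49 and a C6-O9 bond order of 1.23.

B: How far have the two main bonds come?

A: The transition state carries an N1-C7 bond order of 0.53 and an O9-C7 bond order of 0.64. N1-C7 has covered 49% of the way to its product bond order, and O9-C7 has covered 36% of the way to its product bond order. The two forming and breaking bonds have made 42% of their change in bond order on average. The blind forecast that the transition state would be central holds: the transition state is central.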